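What happens at the reacting atoms of the step `C[C:1](=[O:4])[O:2][CH2:3][CH2:9]c1ccc(C#N)cc1>>C[C:1]([OH:4])=[O:2].N#Cc1ccc([CH:9]=[CH2:3])cc1`, how far along its path does the saddle point lie, and where does that place this step among the steps of its class?

At the saddle point the reacting atoms form a ring of six: H9, O4, C1, O2, C3 and C9, with H9 closing the ring between O4 and C9. The step drawn here, read from left to right, is an ester pyrolysis (syn elimination of an acid from a carboxylic or carbonic ester).

The reactant `C[C:1](=[O:4])[O:2][CH2:3][CH2:9]c1ccc(C#N)cc1` is an ester of acetic acid. Its acid part is built around C1, which carries a methyl group, the doubly bonded oxygen O4 and the singly bonded oxygen O2. Its alcohol part is a chain of two carbons: O2 is bonded to the methylene carbon C3, and C3 is bonded to C9. C3 bears two hydrogens and no other group. C9 bears H9, one further hydrogen and a benzene ring, and that ring carries a cyano group para to C9. As drawn, C9 stands two bonds from O2, and O4 also stands two bonds from O2, on the other side, through C1.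

Now the account of the step. H9 moves from carbon to oxygen: H9-C9 breaks and the new bond H9-O4 forms. C3-O2 breaks, and this separates the acid part from the chain. C9-C3 rises to a double bond. O2-C1 rises to a double bond, and C1-O4 drops to a single bond. The tally is one bond formed, two broken and three changed in order, all in the same step. The two oxygens thereby exchange their roles: O4 becomes the hydroxyl oxygen of the acid and O2 its carbonyl oxygen. One product is acetic acid, `C[C:1](=[O:2])[OH:4]`, which holds C1, O2, O4 and H9 along with the methyl group. The other is `[CH2:3]=[CH:9]c1ccc(C#N)cc1`, a styrene whose vinyl group, made of C9 and C3, stands para to the cyano group. The benzene ring and the cyano group keep their bonds as drawn on both sides of the reaction.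

At B3LYP-D3(BJ)/def2-SVP in the gas phase: electronic energies, counted from the minimum at the reactant end of the path; a bond's progress is the share made of its change in Wiberg bond order between the path's two ends. This step's barrier is 42.7 kcal/mol and its reaction energy +8.2 kcal/mol. At the saddle point H9-O4 measures 1.20 Å (bond order 0.45), H9-C9 measures 1.43 Å (bond order 0.37) and C3-O2 measures 1.82 Å (bond order 0.51). There the three forming and breaking bonds have come 54% of their way on the mean; in its class, 68 steps computed alike, the median is 53% and eight of ten lie between 50% and 55%: this step lies at the upper edge of that span, within a point of its end. These steps split at their median reaction energy, +9.2 kcal/mol: the less uphill half has its saddle points at a median of 52%, the other half at 54%: 2 points apart, the less uphill half the less far along, but step by step the tie is weak (a correlation of +0.36 between reaction energy and progress; under +0.50): in this class the two halves do not part clearly; this step is of the less uphill half. Its class beside two others computed alike, in the order of their median reaction energies; each gives that median and the median of how far the bonds have come at the saddle points: 123 steps of the kind a 1,3-dipolar cycloaddition of an azomethine ylide to an alkyne: -67.2 kcal/mol, 21%; 327 steps of the kind a retro-Diels-Alder loss of dinitrogen from a 3,6-dihydropyridazine to a diene: -31.5 kcal/mol, 39%; this step's own class, 68 steps: +9.2 kcal/mol, 53%. Within 3 points of the median of this step's class: there lie eight of ten or more of its steps, and so much a next step of the class has to allow for.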